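Look at `CC[C:7]1=[CH:4][CH:9]=[CH:8]C1.C[N:5]=[CH2:3]>>CC[C@:7]12C[C@H:8]([CH:9]=[CH:4]1)[CH2:3][N:5]2C` and begin with the groups on and next to the reacting atoms. C7 carries an ethyl group, and it is also bonded to the one unlabelled methylene of the five-membered carbon ring. That methylene links C7 to C8, and C8 bears one hydrogen, as do C4 and C9. In the partner, N5 carries a methyl group, and C3 is a methylene end. The step drawn here, read from left to right, is a hetero-Diels-Alder reaction of a diene with a heterodienophile.

Which atoms make up the diene? Read around the ring: C4-C7 and C8-C9 are the two double bonds, and C9-C4 is the single bond between them, so C7 and C8 are the two ends of the diene. C3-N5 is the double bond of the heterodienophile.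

Which bonds are new? Two bonds form: C8-C3 joins the hydrogen-bearing end of the diene to the methylene end of the partner, and C7-N5 joins the ethyl-bearing end to nitrogen. And what becomes of the double bonds? C4-C7, C8-C9 and C3-N5 each drop to a single bond, while C9-C4 rises to a double bond. At the saddle point, C3, N5, C7, C4, C9 and C8 form a ring of six atoms, and the transition state is exo.

What do you have in the product? You have a bridged bicycle in which the ring methylene spans C7 and C8. C7 now bears the ethyl group and N5, with no hydrogen, N5 bears three carbons, and C8 keeps its hydrogen and holds C3.

Electronic energies in the gas phase, barriers from the separated molecules; both levels on geometries from B3LYP-D3(BJ)/def2-SVP. 20.3 kcal/mol at B3LYP-D3(BJ)/def2-SVP, 24.0 kcal/mol at B3LYP-D3(BJ)/def2-TZVP: this step's barrier moves by +3.7 kcal/mol between the two. In its class, 638 steps computed alike, the same change comes to +3.9 kcal/mol in the median and to between +3.0 kcal/mol and +4.9 kcal/mol in eight of ten: this step lies inside that span. What to allow for on a next step of this class computed alike: 1.0 kcal/mol around the barrier at B3LYP-D3(BJ)/def2-SVP with the class's median added, as in eight of ten or more of these steps. Held against this step: the sum, 24.2 kcal/mol, lies 0.2 kcal/mol from the barrier at B3LYP-D3(BJ)/def2-TZVP, 24.0 kcal/mol: inside the allowance.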